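`Fc1cccc([N:7]=[N+:8]=[N-:6])c1.N#CC[CH:1]=[CH2:9]`

The bonds at issue, N7-C9 and N6-C1, are read off the reaction as drawn: `Fc1cccc([N:7]=[N+:8]=[N-:6])c1.N#CC[CH:1]=[CH2:9]>>N#CC[C@H:1]1[N:6]=[N:8][N:7](c2cccc(F)c2)[CH2:9]1`.

As drawn, from left to right, this step is a 1,3-dipolar cycloaddition of an azide to an alkene.

What are the two molecules on the left? One is the azide `[N-:6]=[N+:8]=[N:7]c1cccc(F)c1`, a chain of three nitrogen atoms in the order N7, N8, N6. N7 is bonded to a benzene ring and carries no formal charge, N8 carries a positive formal charge, and the terminal N6 carries a negative one. The benzene ring bears a fluorine meta to N7. The other molecule is the alkene `[CH2:9]=[CH:1]CC#N`, in which C9 is a methylene end and C1 carries one hydrogen and a cyanomethyl group.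

What stands on the right? A single molecule, `N#CC[C@@H:1]1[CH2:9][N:7](c2cccc(F)c2)[N:8]=[N:6]1`, with no formal charges. It holds one five-membered ring of three nitrogen atoms and two carbon atoms. The ring runs C1, N6, N8, N7, C9 and back to C1, and a double bond joins N6 to N8. C1 has four different neighbours, namely hydrogen, the cyanomethyl group, N6 and C9, and the drawing gives it one configuration.

Which bonds are new, and which are gone? N7-C9 forms, joining the aryl-bearing nitrogen to the methylene end. N6-C1 forms, joining the terminal nitrogen to the carbon with the cyanomethyl group. No atom leaves its partner, and no bond breaks outright. C9-C1 drops to a single bond, and N7-N8 drops to a single bond.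

All energies are electronic energies in the gas phase; each reaction energy is taken between the separate, relaxed molecules of the two sides; the two levels differ in how the energy is computed, not in the structures: the geometries are those of B3LYP-D3(BJ)/def2-SVP. For this step the calculation gives a reaction energy of -29.3 kcal/mol at B3LYP-D3(BJ)/def2-SVP and of -31.4 kcal/mol at ωB97M-V/def2-TZVP: a shift of -2.1 kcal/mol. Among the 636 steps counted for this class, shifts run from -3.9 kcal/mol to -1.6 kcal/mol in eight cases of ten, with a median of -2.8 kcal/mol; this step is among those counted and lies inside that span. As to a further step of the class, take 2.8 kcal/mol off the value at B3LYP-D3(BJ)/def2-SVP, and the result estimates that step's reaction energy at ωB97M-V/def2-TZVP, with a margin of 1.2 kcal/mol, as far as that span reaches from the median; that margin is on the change of level alone. Worked on this step, -29.3 kcal/mol less 2.8 kcal/mol makes -32.1 kcal/mol; the value computed at ωB97M-V/def2-TZVP is -31.4 kcal/mol, a gap of 0.7 kcal/mol, inside the margin.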